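In `C[N+:3]([C-:1](OC(F)(F)F)[CH:9]=[CH2:2])=[CH2:6]>>C[N:3]1[C:1](OC(F)(F)F)=[CH:9][CH2:2][CH2:6]1`, the bond to be made is C6-C2, and no bond has to be broken outright. As drawn, from left to right, this step is a 1,5-electrocyclisation of a C-vinyl azomethine ylide. The reactant is an open chain with two formal charges on neighbouring atoms: plus on N3, minus on C1. C6 is a methylene end, joined by a double bond to N3, and N3 also carries a methyl group. C1 carries a trifluoromethoxy group and a vinyl arm, in which C9 is double-bonded to C2, a second methylene end. Neither carbon of the new bond bears a substituent: C6 and C2 each have two hydrogens and nothing else beyond their bonds in the chain. The product is a five-membered ring with one nitrogen in it and no formal charges. The two sides are isomers, with every atom of the reactant present in the product. The new C6-C2 bond closes the ring by joining the two methylene ends. N3-C6 drops to a single bond, and C9-C2 drops to a single bond as well. C1-C9 rises to a double bond, the one double bond of the ring, with the trifluoromethoxy group on C1. The plus on N3 and the minus on C1 are both gone on the product side. The class is one in which one molecule becomes another; the geometries, the harmonic frequencies and the energies all come from one level, B3LYP-D3(BJ)/def2-SVP in the gas phase; for both reaction energies the reactant side's energy is taken off the product side's: a difference between the reactant and the product, each at its lowest located minimum; each species counts as an ideal gas at 1 atm, 298.15 K. This step's reaction energy: -38.6 kcal/mol in electronic energy, -35.8 kcal/mol in free energy; the correction is +2.8 kcal/mol. +1.3 kcal/mol is the entropy term by itself: with the count of molecules unchanged, translation carries over and rotation nearly so; beside the entropy term stands +1.5 kcal/mol of zero-point energy and thermal enthalpy. For the 14,077 computed steps of whatever class in which one molecule becomes another, the largest with 26 non-hydrogen atoms, the median correction is 0.0 kcal/mol, four in five from -1.7 kcal/mol to +2.8 kcal/mol; so a step of no known class is estimated by its electronic reaction energy unchanged, with 2.8 kcal/mol as the margin. In this one class 124 steps are counted: median correction +2.7 kcal/mol, four fifths of them between +2.1 kcal/mol and +3.2 kcal/mol; this step's own correction lies inside that range. With the class known, add 2.7 kcal/mol to a further step's electronic reaction energy to get the one in free energy, with a margin of 0.6 kcal/mol, that range's farthest reach from its median; both margins are on the correction between the two kinds of energy, neither on the level's own error. This step by the coarser rule: -38.6 kcal/mol unchanged, against -35.8 kcal/mol from the calculation, a gap of 2.8 kcal/mol, inside that rule's margin of 2.8 kcal/mol. Worked with the class's median, -38.6 kcal/mol plus 2.7 kcal/mol comes to -35.9 kcal/mol, 0.1 kcal/mol from the computed -35.8 kcal/mol, inside the class's margin of 0.6 kcal/mol; the nearer estimate is the class's.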